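`Clc1ccc([N+:9]([CH-:4][CH:3]=[CH2:5])=[CH2:6])cc1`

A chlorophenyl ring, its chlorine para to the nitrogen, sits on the positively charged N9 in `Clc1ccc([N+:9]([CH-:4][CH:3]=[CH2:5])=[CH2:6])cc1>>Clc1ccc([N:9]2[CH:4]=[CH:3][CH2:5][CH2:6]2)cc1`.

The step drawn here, read from left to right, is a 1,5-electrocyclisation of a C-vinyl azomethine ylide.

What else do the reacting atoms carry in the reactant? N9 bears two further carbons, and apart from the vinyl on C4, neither of them carries any group beyond hydrogen. C6 is a bare methylene end, joined to N9 by a double bond. C4 is the formally negative carbon, with one hydrogen and a single bond to C3. C3 also bears one hydrogen and is doubly bonded to C5, a second bare methylene end. The five atoms C6, N9, C4, C3 and C5 therefore lie in an open chain in that sequence, with a methylene group at each terminus.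

Which bonds change between those atoms? C6-C5 forms, and it joins the two methylene ends. This is the one new bond of the step, and no bond breaks outright. Three bonds change order. N9-C6 drops to a single bond, C3-C5 drops to a single bond, and C4-C3 rises to a double bond.

What is new in the product? It is a neutral molecule with a five-membered ring built from N9, C4, C3, C5 and C6. N9 now has three single bonds and keeps its chlorophenyl ring. C4 and C3 each bear one hydrogen, and C5 and C6 are ring methylene groups with two hydrogens each.

The geometries come from B3LYP-D3(BJ)/def2-SVP; the barriers, electronic energies in the gas phase, count from the reactant at its lowest located minimum. The barrier of this step: 8.9 kcal/mol at B3LYP-D3(BJ)/def2-SVP; 9.4 kcal/mol at B3LYP-D3(BJ)/def2-TZVP; the move, +0.5 kcal/mol. The class's own record, 49 steps computed alike: a median move of +0.5 kcal/mol, eight of ten from +0.3 kcal/mol to +1.0 kcal/mol: this step lies inside that span. A small median move, +0.5 kcal/mol: what counts on a next step of this class computed alike is the allowance, 0.5 kcal/mol around the barrier at B3LYP-D3(BJ)/def2-SVP with the median added: it held in eight of ten or more of these steps. For this step too the sum came within the allowance: 9.4 kcal/mol, 0.0 kcal/mol from its barrier at B3LYP-D3(BJ)/def2-TZVP; taken as it is, the barrier at B3LYP-D3(BJ)/def2-SVP misses that at B3LYP-D3(BJ)/def2-TZVP by 0.5 kcal/mol; this step is itself among the 49 steps counted.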